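The structures of the step, `CC(=O)[N-:9]/[N+:2](C)=[N:4]/C.CC(=O)O[CH:5]=[CH2:8]>>CC(=O)O[C@H:5]1[N:4](C)[N:2](C)[N:9](C(C)=O)[CH2:8]1`, put an acetyl group on N9, which also bears the formal negative charge, and a methyl group on N4. N2, between them, carries the formal positive charge and a methyl group of its own. On the other partner, C5 holds the acetoxy group and one hydrogen, while C8 is the unsubstituted methylene end.

As drawn, from left to right, this step is a 1,3-dipolar cycloaddition of an azimine to an alkene.

Two bonds form, N4-C5 and N9-C8. N4-N2 drops to a single bond, and C5-C8 drops to a single bond. The product holds a five-membered ring of three nitrogens and two carbons.

How high should the climb be? The forecaster reasoned that the dipole was not strongly stabilized and that the alkene was activated toward the dipole's nucleophilic end, though the latter premise is probably mistaken, since this enol ester is a mildly electron-rich alkene. Those two assumed features were expected to keep the barrier down. For the step as a whole, the forecaster reasoned that the delocalization of the dipole and the conjugation of the alkene with its oxygen would be lost. It expected the saturated ring to release energy all the same, and it judged that the weak nitrogen-nitrogen single bonds would temper that release.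

As a convention, the level is ωB97M-V/def2-TZVP//B3LYP-D3(BJ)/def2-SVP in the gas phase and the energies are given in electronic energy, unless something else is named; a barrier is counted from the separated molecules. This step's numbers are for its endo transition state. The calculation arrives at a barrier in electronic energy above the separated molecules at ωB97M-V/def2-TZVP//B3LYP-D3(BJ)/def2-SVP in the gas phase that comes to 16.7 kcal/mol. The blind forecast of 16.0 kcal/mol for the barrier in electronic energy above the separated molecules at ωB97M-V/def2-TZVP//B3LYP-D3(BJ)/def2-SVP in the gas phase lies 0.7 kcal/mol under the calculated value and counts as a hit.

That figure is one of several for the same saddle point, and the kind of energy comes first. Zero-point energy is the vibrational energy that a molecule keeps even in its lowest vibrational state. Next comes a barrier in electronic energy with zero-point energy above the separated molecules at ωB97M-V/def2-TZVP//B3LYP-D3(BJ)/def2-SVP in the gas phase that comes to 18.6 kcal/mol. Enthalpy brings a barrier in enthalpy above the separated molecules at ωB97M-V/def2-TZVP//B3LYP-D3(BJ)/def2-SVP in the gas phase that comes to 17.7 kcal/mol. The harmonic treatment of free energy yields a barrier in free energy (harmonic, 1 atm) above the separated molecules at ωB97M-V/def2-TZVP//B3LYP-D3(BJ)/def2-SVP in the gas phase that comes to 31.8 kcal/mol. Handling the low modes separately brings a barrier in free energy (low modes after Grimme, 1 atm) above the separated molecules at ωB97M-V/def2-TZVP//B3LYP-D3(BJ)/def2-SVP in the gas phase that comes to 32.7 kcal/mol. The standard state is the remaining choice, and the harmonic treatment then has a barrier in free energy (harmonic, 1 M) above the separated molecules at ωB97M-V/def2-TZVP//B3LYP-D3(BJ)/def2-SVP in the gas phase that comes to 29.9 kcal/mol. With the low modes handled separately, the same choice brings a barrier in free energy (low modes after Grimme, 1 M) above the separated molecules at ωB97M-V/def2-TZVP//B3LYP-D3(BJ)/def2-SVP in the gas phase that comes to 30.8 kcal/mol.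

All of these figures start from the separated molecules. The two partners also form a complex at the reactant end of the path, and that minimum is a zero of its own. Here the count stands at a barrier in electronic energy above the complex of the two partners at ωB97M-V/def2-TZVP//B3LYP-D3(BJ)/def2-SVP in the gas phase that comes to 24.6 kcal/mol. The free-energy count from the same zero shows a barrier in free energy (harmonic, 1 M) above the complex of the two partners at ωB97M-V/def2-TZVP//B3LYP-D3(BJ)/def2-SVP in the gas phase that comes to 28.4 kcal/mol.

Where does the step lead? The path ends with a reaction energy of -30.1 kcal/mol in electronic energy between the minima at the two ends of the path at ωB97M-V/def2-TZVP//B3LYP-D3(BJ)/def2-SVP in the gas phase. A second figure is a reaction energy of -27.0 kcal/mol in electronic energy between the minima at the two ends of the path at B3LYP-D3(BJ)/def2-SVP in the gas phase. The separate molecules show a reaction energy of -55.5 kcal/mol in electronic energy between the separate, relaxed molecules of the two sides at ωB97M-V/def2-TZVP//B3LYP-D3(BJ)/def2-SVP in the gas phase. The blind forecast of -31.0 kcal/mol for the reaction energy in electronic energy between the separate, relaxed molecules of the two sides at ωB97M-V/def2-TZVP//B3LYP-D3(BJ)/def2-SVP in the gas phase lies 24.5 kcal/mol over the calculated value.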